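Which bonds change in the reaction `Br[C:1]#[N+:6][O-:2].CO[C:4]1=[CH:3]C(=O)CCC1>>CO[C@@:4]12CCCC(=O)[C@@H:3]1[C:1](Br)=[N:6][O:2]2`, and how high is the barrier of this step?

In the nitrile oxide `Br[C:1]#[N+:6][O-:2]`, C1 carries the bromine and is triply bonded to N6. N6 bears a positive formal charge and is bonded to O2, which bears a negative formal charge. The chain C1, N6, O2 therefore has a carbon at one end and an oxygen at the other.

In the enone `CO[C:4]1=[CH:3]C(=O)CCC1`, C3 and C4 are joined by the double bond of a six-membered ring. C4 carries the methoxy group and a ring methylene group. C3 carries one hydrogen and stands next to the ketone carbon. The three remaining ring positions between the ketone carbon and C4 are all methylene groups.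

The product `CO[C@@:4]12CCCC(=O)[C@@H:3]1[C:1](Br)=[N:6][O:2]2` shows how the two ends of the chain meet the two ends of the double bond. Two bonds form: C1-C3 joins the bromine-bearing carbon to the carbon next to the ketone, and O2-C4 joins the oxygen to the carbon with the methoxy group. C3-C4 drops to a single bond, and C1-N6 is a double bond in the product. C4 now has four single bonds, to the methoxy oxygen, O2, C3 and a ring methylene group. C3 is bonded to C1, C4, the ketone carbon and its hydrogen. The bromine, the methoxy group and the ketone group all stay in place, and the product bears no formal charges. A five-membered ring now shares the C3-C4 edge with the six-membered ring. At the saddle point of this step, the reacting atoms C1, N6, O2, C4 and C3 form a ring of five atoms.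

No structure was relaxed in a solvent: each number there rests on single points at the gas-phase geometries and is set against the gas phase; energies are electronic, at B3LYP-D3(BJ)/def2-SVP, the barrier counted from the complex of the two partners; 0.5 kcal/mol or less counts as about the same. For this addition the calculation finds a barrier of 10.3 kcal/mol in the gas phase. In acetonitrile the conductor-like model raises the barrier by 0.4 kcal/mol and SMD lowers it by 0.3 kcal/mol: both count as about the same as in the gas phase. In toluene the conductor-like model raises the barrier by 0.3 kcal/mol and SMD raises it by 0.1 kcal/mol: both count as about the same as in the gas phase. Between the two solvents in the conductor-like model the barrier differs by 0.1 kcal/mol, which counts as about the same. Charges are IAO charges. The labelled atoms are C1, N6 and O2 of the nitrile oxide and C3 and C4 of the enone: at them C1-C3 and O2-C4 form, C3-C4 drops to a single bond, and C1-N6 goes from a triple bond to a double bond as drawn. The labelled atoms bear 0.20 e less charge, whatever its sign, at the transition state than at the reactant end of the path. Take 100 steps computed alike whose labelled atoms bear over 0.10 e less charge, signs aside, at the transition state: acetonitrile in the conductor-like model lowers the barrier in 30 of them, leaves it about the same in 35 and raises it in 35; this step is among the 35 with about the same barrier; in SMD acetonitrile leaves this step's barrier about the same.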